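Start with the drawing in front of you: `CC[S@@+:5]([CH-:9]C)[CH2:1][CH3:4]>>CC[S:5][CH2:9]C.[CH2:1]=[CH2:4]`. What sits on the reacting atoms? S5 carries the positive charge and three carbons: an unlabelled ethyl group, C9 and C1. C9 carries the negative charge, a methyl group and one hydrogen. C1 is a methylene carbon joined to C4, and C4 is the methyl end that holds H4.

As drawn, from left to right, this step is an alpha',beta elimination of a free sulfonium ylide over five centres, the ylide carbon taking the beta hydrogen, giving an alkene and a sulfide.

What are the molecules on each side? You begin with one, the ylide `C[CH-:9][S+:5](CC)[CH2:1][CH3:4]`. You end with two, the sulfide `CC[S:5][CH2:9]C`, which is diethyl sulfide, and ethene, `[CH2:1]=[CH2:4]`. Which bond is new? H4-C9 forms. Which are gone? H4-C4 breaks and C1-S5 breaks. What becomes of C4-C1? It rises to a double bond, the one in ethene. With H4 on it, C9 is the methylene carbon of an ethyl group, and S5 is a neutral sulfur between two ethyl groups.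

The energies are electronic, in the gas phase; the two levels differ in how the energy is computed, not in the structures: the geometries are those of B3LYP-D3(BJ)/def2-SVP; a reaction energy is the difference between the separate, relaxed molecules of the two sides.

The reaction energy of this step is -30.0 kcal/mol at B3LYP-D3(BJ)/def2-SVP, -28.0 kcal/mol at B3LYP-D3(BJ)/def2-TZVP: the reaction energy shifts by +2.0 kcal/mol.

Over 50 counted steps of this class, the median shift is +2.0 kcal/mol and eight of ten fall between +0.7 kcal/mol and +2.6 kcal/mol; this step is among those counted and lies inside that span.

On a further step of the class, the class's rule gives that step's reaction energy at B3LYP-D3(BJ)/def2-TZVP as the one at B3LYP-D3(BJ)/def2-SVP plus 2.0 kcal/mol, give or take 1.3 kcal/mol, that span's farthest reach from its median; the margin tells how well the one level can stand in for the other in this class, not how accurate either is.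

Worked on this step, -30.0 kcal/mol plus 2.0 kcal/mol makes -28.0 kcal/mol: the value at B3LYP-D3(BJ)/def2-TZVP, to the tenth.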